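`COC(=O)CC(C)(C)[CH:5]=[O+:9][BH3-:7]`

Reacting atoms: C5 carries one hydrogen and is double-bonded to O9, and its remaining neighbour is a carbon bearing two methyl groups and a methylene that runs on to a methyl ester. O9 is bonded to B7, and B7 holds three hydrogens, H7 among them. The step as drawn: `COC(=O)CC(C)(C)[CH:5]=[O+:9][BH3-:7]>>COC(=O)CC(C)(C)[CH2:5][O:9][BH2:7]`. The step drawn here, read from left to right, is a hydride shift from boron to carbon in the Lewis adduct of a borane and a carbonyl compound.

Left side: one molecule, with the carbonyl oxygen O9 of the aldehyde end tied to boron, a formal plus on O9 and a formal minus on B7. Worth noting for later: the ester carbonyl is not the one bound to boron; B7 is attached at the C5 end of the chain. Right side: a neutral alkoxyborane with no formal charges, in which O9 joins C5 to a B7 bearing two hydrogens. New on the product side: H7-C5 forms, and C5 is a methylene, with the former H7 in addition to its original hydrogen. Gone: B7-H7 breaks. C5-O9 drops to a single bond. B7 has four neighbours on the left and three on the right; C5 has three on the left and four on the right.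

All energies are electronic energies in the gas phase; a reaction energy is the difference between the reactant and the product, each at its lowest located minimum; both levels are run on one set of geometries, from B3LYP-D3(BJ)/def2-SVP. At M06-2X/def2-TZVP this step's reaction energy is -39.7 kcal/mol; at ωB97M-V/def2-TZVP it is -37.4 kcal/mol; that is a shift of +2.3 kcal/mol. Over 253 counted steps of this class, the shift has a median of +2.2 kcal/mol, eight of ten from +1.8 kcal/mol to +2.6 kcal/mol; this step is among those counted and lies inside that span. With a further step of this class in hand, add 2.2 kcal/mol to the value at M06-2X/def2-TZVP, and the result estimates that step's reaction energy at ωB97M-V/def2-TZVP, usually to within 0.4 kcal/mol, as far as that span reaches from the median; such a margin covers the move from one level to the other and says nothing of the error left at the second. On this step: -39.7 kcal/mol plus 2.2 kcal/mol gives -37.5 kcal/mol, against -37.4 kcal/mol at ωB97M-V/def2-TZVP, a gap of 0.1 kcal/mol, inside the margin.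

How often such an estimate holds was counted on some computed cases of the class; for further cases it may hold less often.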